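`C[C:5]1(C)[O:1][CH:8]=[C:9]1C=O>>C[C:5](C)=[C:9](C=O)[CH:8]=[O:1]`

`C[C:5]1(C)[O:1][CH:8]=[C:9]1F>>C[C:5](C)=[C:9](F)[CH:8]=[O:1]`

As drawn, from left to right, either reaction is a four-electron ring opening of a 2H-oxete.

The same four-membered ring stands in the formyl member and the fluoro member: one oxygen and three carbons, with two methyl groups on the saturated carbon. O1 is bonded to C5 and C8, and C8 carries a hydrogen and a double bond to C9. In both reactions O1-C5 breaks and the ring opens. C8-C9 drops to a single bond, O1-C8 rises to a double bond, and C9-C5 rises to a double bond. The one change is the group on C9: a formyl group in the formyl member, a fluorine atom in the fluoro member. C9 stands right next to C5, an end of the bond that breaks. Each product is an open chain with C5 doubly bonded to C9: the formyl member ends with two formyl groups on C9, the fluoro member with one formyl group and the fluorine.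

A barrier means, for both members, the height above the reactant at its lowest located minimum; at 1.0 kcal/mol or less a gap counts as too close to call; both kinds of energy are computed on one set of geometries, optimised at B3LYP-D3(BJ)/def2-SVP, with the harmonic frequencies from there; every barrier below is computed at B3LYP-D3(BJ)/def2-SVP in the gas phase; the free energies are for 298.15 K, each molecule taken as an ideal gas at 1 atm.

The formyl member comes to a barrier of 18.9 kcal/mol in electronic energy, the fluoro member to one of 25.7 kcal/mol: the two lie 6.8 kcal/mol apart, and the formyl member has the lower barrier.

The formyl member's barrier stands at 17.3 kcal/mol and the fluoro member's at 23.6 kcal/mol in free energy: the two lie 6.3 kcal/mol apart, and the formyl member has the lower barrier.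

From electronic energy to free energy the formyl member's barrier moves by -1.6 kcal/mol and the fluoro member's by -2.1 kcal/mol; the gap, the fluoro member's barrier less the formyl member's, goes from +6.8 kcal/mol to +6.3 kcal/mol: a move of 0.5 kcal/mol.

With 368 pairs of 264 reactions of this class counted, the median size of a barrier's move is 1.9 kcal/mol, that of a gap's move 0.4 kcal/mol; 1.0 kcal/mol or less is the move of eight gaps in ten; among the 296 pairs with a called gap in electronic energy the order is the same in free energy for 282, the other way round for none and too close to call for 14; this pair is one of those counted.

Should a further pair of this class come up, carry the gap over from electronic energy to free energy unchanged and allow 1.0 kcal/mol, which covers eight cases of ten; against a gap's 0.4 kcal/mol, a barrier's own median move is 1.9 kcal/mol: twice as much or more; what is counted is what the change of the kind of energy does to a pair's gap, not the error of the harmonic treatment.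

This pair's gap moves by 0.5 kcal/mol, within the allowance of 1.0 kcal/mol; and the order stands: the lower barrier is the formyl member's in electronic energy and in free energy.

How often such an estimate holds was counted on some computed cases of the class; for further cases it may hold less often.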